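Start with what the drawing alone can tell. The two reactions share the diene `[CH2:1]=[CH:3][C:2](=[CH2:9])OC(C)=O`, which carries its acetoxy group on C2. One partner is the aldehyde `CC(=O)OCC=O`, the other the aldehyde `O=CC(F)F`. The acetoxymethyl member runs as `CC(=O)O[C:2]([CH:3]=[CH2:1])=[CH2:9].CC(=O)OC[CH:4]=[O:8]>>CC(=O)OC[C@H:4]1[CH2:1][CH:3]=[C:2](OC(C)=O)[CH2:9][O:8]1`, and the difluoromethyl member joins the same labelled atoms. C1-C4 forms and C9-O8 forms, closing a ring of six atoms in the product. The group that varies stands on C4, an atom that gains a bond. In one member the carbon attached to C4 bears an acetoxy oxygen, in the other two fluorine atoms.

What should such a change do to the barrier? The forecaster reasoned that the pull of the group on the carbonyl would control the barrier. The forecaster thought the ester oxygen would act on the carbonyl weakly through one saturated carbon. It expected the two fluorine atoms to pull much more strongly and to make C4 more electrophilic. It reasoned that they would also stabilize the negative charge developing on O8. The forecaster concluded that the difluoromethyl member would have the lower barrier, and it judged how wide the gap would be.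

The level is ωB97M-V/def2-TZVP//B3LYP-D3(BJ)/def2-SVP in the gas phase, the energies are given in electronic energy and a barrier is counted from the separated molecules, unless something else is named. Each member's transition state is the exo one; the endo paths are not compared here. On the direction of the effect, the blind forecast that the difluoromethyl member would have the lower barrier holds: the barrier in electronic energy above the separated molecules at ωB97M-V/def2-TZVP//B3LYP-D3(BJ)/def2-SVP in the gas phase for the acetoxymethyl member, 25.5 kcal/mol, is higher than that for the difluoromethyl member, 20.3 kcal/mol. The blind forecast of 2.5 kcal/mol for the gap by which the difluoromethyl member would lie below the other, both barriers taken in electronic energy above the separated molecules at ωB97M-V/def2-TZVP//B3LYP-D3(BJ)/def2-SVP in the gas phase, came out 2.7 kcal/mol too small. Read from one member to the other, the barrier in electronic energy above the separated molecules at ωB97M-V/def2-TZVP//B3LYP-D3(BJ)/def2-SVP in the gas phase of the acetoxymethyl member lies 5.2 kcal/mol above that of the difluoromethyl member.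

A careful reader now has to look inside each transition state. For these structures, the charges are IAO charges and the bond orders are of Wiberg's kind, in the IAO basis, at B3LYP-D3(BJ)/def2-SVP. The group stands on C4. The next bond to ask about is C1-C4, and then C9-O8. How far has each come, how evenly do the two change, and what charge sits on C1, C9, C4 and O8? In the calculation, the two members are about the same in the mean share of their change in bond order that the two forming bonds have made, the charge on C1, the charge on C9, the charge on C4, the charge on O8 and the synchronicity, all at the transition state.

Where does the step end? In both products C3-C2 rises to a double bond, while C1-C3, C2-C9 and C4-O8 each drop to a single bond. For the energy of the whole step, the reaction energy in electronic energy between the separate, relaxed molecules of the two sides at ωB97M-V/def2-TZVP//B3LYP-D3(BJ)/def2-SVP in the gas phase for the difluoromethyl member, -34.9 kcal/mol, is lower than that for the acetoxymethyl member, -29.3 kcal/mol.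

One more check on the barriers remains. The barrier in electronic energy above the separated molecules at B3LYP-D3(BJ)/def2-SVP in the gas phase for the acetoxymethyl member, 19.1 kcal/mol, is higher than that for the difluoromethyl member, 14.1 kcal/mol.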